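In `O=C(C(F)(F)F)[C:5]#[N+:7][S-:6].C/[N:8]=[CH:9]/CCC#N>>C[N:8]1[C:5](C(=O)C(F)(F)F)=[N:7][S:6][C@H:9]1CCC#N`, a carbonyl group bearing a trifluoromethyl group sits on C5 of one reactant; on the other, a methyl group sits on N8, and C9 carries one hydrogen and a chain of two methylene groups ending in a cyano group. As drawn, from left to right, this step is a 1,3-dipolar cycloaddition of a nitrile sulfide to an imine. The nitrile sulfide `O=C([C:5]#[N+:7][S-:6])C(F)(F)F` is an open chain at its reacting end: C5 is triply bonded to N7, and N7 is singly bonded to S6, with a formal positive charge on N7 and a formal negative charge on S6. The imine `C/[N:8]=[CH:9]/CCC#N` has its double bond between N8 and C9. The product `C[N:8]1[C:5](C(=O)C(F)(F)F)=[N:7][S:6][C@H:9]1CCC#N` is one molecule with no formal charges, and it contains a five-membered ring. Two bonds form: C5-N8 joins the carbon end of the nitrile sulfide to the imine nitrogen, and S6-C9 joins its sulfur end to the imine carbon. C5-N7 is a double bond on the product side, and N8-C9 drops to a single bond. No pair of bonded atoms comes apart in the drawing. In the product, C5 carries the carbonyl group outside the ring. N8 bears the methyl group and has bonds to C5 and C9. C9 is a stereocentre drawn with one defined configuration, and its four partners are hydrogen, N8, S6 and the cyano-bearing chain. Reaction energies are differences between the separate, relaxed molecules of the two sides; one set of geometries, optimised at B3LYP-D3(BJ)/def2-SVP, serves both levels; the comparison is of electronic energies in the gas phase. From B3LYP-D3(BJ)/def2-SVP to B3LYP-D3(BJ)/def2-TZVP this step's reaction energy goes from -47.3 kcal/mol to -41.4 kcal/mol: the reaction energy shifts by +5.9 kcal/mol. Over 69 counted steps of this class, the shift has its median at +5.1 kcal/mol; +3.6 kcal/mol to +6.6 kcal/mol holds eight of ten; this step, one of those counted, lies inside that span. Given a further step of the class, its reaction energy at B3LYP-D3(BJ)/def2-SVP plus 5.1 kcal/mol stands for the one at B3LYP-D3(BJ)/def2-TZVP, with a margin of 1.5 kcal/mol, as far as that span reaches from the median; it is the shift's spread that the margin measures: how near either level comes to the true value is another matter. Applied to this step, the rule turns -47.3 kcal/mol into -42.2 kcal/mol (plus 5.1 kcal/mol); the calculation at B3LYP-D3(BJ)/def2-TZVP has -41.4 kcal/mol; the difference, 0.8 kcal/mol, is inside the margin. On the same geometries the more reliable ωB97M-V/def2-TZVP gives this step a reaction energy of -54.2 kcal/mol.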